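Take this reaction and read the groups off it before anything else: `C[C:7](=O)[N:1](C)/[CH:6]=[N:4]/c1cccc(Cl)c1>>C[C:7](=O)[N:4](c1cccc(Cl)c1)/[CH:6]=[N:1]/C`. The step drawn here, read from left to right, is a 1,3-shift of an acyl group between the two nitrogens of an amidine. What sits on N1? Three things: a methyl group, the acetyl group through its carbonyl carbon C7, and the carbon C6. And on N4? Two things: that same C6, joined by a double bond, and an aryl ring with a chlorine meta to the nitrogen. What about the atoms between and beyond the nitrogens? C6 lies between N1 and N4 and carries one hydrogen, while C7 carries a methyl group and an oxygen joined by a double bond. You can see that N4 bears no acyl group in the reactant. Which bonds must change, then? C7-N4 forms and C7-N1 breaks. N1-C6 rises to a double bond, and C6-N4 drops to a single bond. And what is new in the product? N4 now bears the acetyl group, the aryl ring and a single bond to C6, and N1 bears its methyl group and a double bond to C6.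

In this class one molecule passes through the saddle point; level, geometries and harmonic frequencies: B3LYP-D3(BJ)/def2-SVP; an ideal gas, 298.15 K, 1 atm; barriers count from the reactant at its lowest located minimum. Zero-point energy, thermal enthalpy and entropy all change on the way up; the first two changes, and minus the temperature times the third, make the electronic barrier a free energy of activation. This step's barrier: 39.0 kcal/mol in electronic energy, 36.9 kcal/mol in free energy; the correction is -2.1 kcal/mol. One molecule keeps its translation and nearly all its rotation: the entropy term alone comes to -0.1 kcal/mol. In the 78 steps counted for this class the median correction is -1.4 kcal/mol, four in five from -2.2 kcal/mol to -0.6 kcal/mol; this step's correction lies inside that range. Taking 1.4 kcal/mol off the electronic barrier of each of these steps gave the one in free energy to within 0.8 kcal/mol in at least four cases in five: the margin to keep. On this step the rule predicts 37.6 kcal/mol, the calculation finds 36.9 kcal/mol, 0.7 kcal/mol away, inside the margin.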